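At the reactant end of the path stands `Fc1c(F)c(F)c(-c2ccc[c:1]([N+:7]#[C-:2])c2)c(F)c1F`. Two benzene rings, six carbon atoms each, are joined by a single carbon-carbon bond. One ring carries five fluorine atoms and nothing else. The other ring carries four hydrogen atoms and one further group, which sits on C1, meta to the bond between the rings. That group is attached through its nitrogen: C1 is bonded to N7, and N7 is joined by a triple bond to C2, the terminal carbon. N7 is drawn with a formal positive charge and C2 with a formal negative charge. C2 has no other neighbour.

At the other end of the path stands `Fc1c(F)c(F)c(-c2ccc[c:1]([C:2]#[N:7])c2)c(F)c1F`. The two rings and all five fluorine atoms are drawn unchanged. Now C1 is bonded to C2, the triple bond runs on to N7, and N7 is the terminal atom. Neither atom carries a formal charge in this drawing.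

The step drawn here, read from left to right, is a rearrangement of an isocyanide to a nitrile.

Setting the two drawings side by side gives a short list. C1-N7 breaks and C1-C2 forms. The ring carbon C1 has N7 as its partner on one side and C2 on the other, and the list of changing bonds holds nothing else. What remains open is what happens to these two bonds between the ends of the path, and what that costs.

Energies are given in electronic energy at B3LYP-D3(BJ)/def2-SVP in the gas phase, unless something else is named, and a barrier is counted from the minimum at the reactant end of the path. Likewise, the bond orders are of Wiberg's kind, in the IAO basis.

What are the two distances from C1 at a point on the climb, and how much energy does that point hold? At 23% of the stretch of the path in which the bonds change the electronic energy at B3LYP-D3(BJ)/def2-SVP in the gas phase is 30.4 kcal/mol above the minimum at the reactant end of the path, with C1-C2 at 2.05 Å (bond order 0.17), C1-N7 at 1.48 Å (0.87).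

Next, look at the way the two bonds change across the whole stretch. In how many stages does this happen, and where does each bond reach the middle of its change? Along the path the bonds change in one stage. On the forming side, C1-C2 is half changed at 54% of the stretch of the path in which the bonds change. On the breaking side, C1-N7 is half changed at 57% of that stretch.

Where on that stretch does the transition state lie? The transition state comes at 63% of that stretch, and judged by how far the bond changes have come, the transition state is late.

How high is that saddle point? The calculation gives a barrier in electronic energy above the minimum at the reactant end of the path at B3LYP-D3(BJ)/def2-SVP in the gas phase that comes to 42.3 kcal/mol. Beside it stands a barrier in electronic energy above the minimum at the reactant end of the path at ωB97M-V/def2-TZVP//B3LYP-D3(BJ)/def2-SVP in the gas phase that comes to 37.2 kcal/mol.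

What is left of the bond between C1 and N7 beyond the saddle point, and what has become of the bond between C1 and C2? The place to look is close to the far edge of the stretch. At 97% of the stretch of the path in which the bonds change the electronic energy at B3LYP-D3(BJ)/def2-SVP in the gas phase is 22.3 kcal/mol above the minimum at the reactant end of the path, with C1-C2 at 1.49 Å (bond order 0.99), C1-N7 at 2.20 Å (0.06).

At 97% of that stretch the path is not yet at its end: the energy there lies 41.5 kcal/mol above the minimum at the product end of the path. The path as a whole comes with a -19.2 kcal/mol reaction energy in electronic energy between the minima at the two ends of the path at B3LYP-D3(BJ)/def2-SVP in the gas phase.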